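`O=c1o[cH:8][cH:4][cH:7][cH:3]1.CCC[CH:2]=[CH2:9]>>CCC[C@H:2]1[C@@H:3]2C(=O)O[C@@H:8]([CH:4]=[CH:7]2)[CH2:9]1`

`O=c1o[cH:8][cH:4][cH:7][cH:3]1.Cc1ccc([CH:2]=[CH2:9])cc1>>Cc1ccc([C@H:2]2[C@@H:3]3C(=O)O[C@@H:8]([CH:4]=[CH:7]3)[CH2:9]2)cc1`

As drawn, from left to right, either reaction is a Diels-Alder reaction of a 2-pyrone with an alkene.

One change separates the two drawings: the group on C2 of the alkene, a propyl group in the propyl member and a 4-methylphenyl group in the 4-methylphenyl member. Note to self: C2 is itself a reacting atom, so the changed group sits directly on a carbon that gains a bond. The propyl group is an open chain of three carbons. The 4-methylphenyl group is a benzene ring joined to C2 through one ring carbon, with a methyl group on the ring carbon opposite. The other alkene carbon, C9, is a methylene end in both members.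

The pyrone partner is common to both. It is a six-membered ring of a carbonyl carbon, the ring oxygen and four carbons in the sequence C8, C4, C7, C3. C8 is bonded to the ring oxygen, and C3 to the carbonyl carbon. The diene part is drawn with double bonds at C3-C7 and C4-C8.

In both reactions C3-C2 forms and C8-C9 forms; those are the two new bonds. No bond breaks as drawn. C3-C7, C4-C8 and C2-C9 each drop to a single bond, and C7-C4 rises to a double bond.

Each product is a bridged bicycle with C3 and C8 as bridgeheads. Three bridges of two atoms join them: C7 and C4, then C2 and C9, then the carbonyl carbon and the ring oxygen. The ester link of the pyrone stays intact.

Both members' barriers are counted from the separated molecules; electronic energy and the level B3LYP-D3(BJ)/def2-SVP hold for every barrier here; each structure is the one optimised in the gas phase, and the solvent model is laid on it by a single point; which barrier is the lower is said only for gaps over 1.0 kcal/mol.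

The propyl member comes to a barrier of 16.3 kcal/mol in the gas phase, the 4-methylphenyl member to one of 13.3 kcal/mol: the two lie 3.0 kcal/mol apart, and the 4-methylphenyl member has the lower barrier.

In a conductor-like polarizable continuum model of acetonitrile the barrier is 16.2 kcal/mol for the propyl member and 13.3 kcal/mol for the 4-methylphenyl member: the 4-methylphenyl member has the lower one, by 2.9 kcal/mol.

The change from the gas phase to the conductor-like model of acetonitrile moves the propyl member's barrier by -0.1 kcal/mol and the 4-methylphenyl member's by 0.0 kcal/mol; the gap, the 4-methylphenyl member's barrier less the propyl member's, goes from -3.0 kcal/mol to -2.9 kcal/mol: a move of 0.1 kcal/mol.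

For the 178 pairs counted in this class, which 125 reactions make up, the median size of a barrier's move is 0.6 kcal/mol, that of a gap's move 0.7 kcal/mol; 1.2 kcal/mol or less holds for eight of ten gaps; counted over the 128 pairs whose gap is called in the gas phase: the same order in the conductor-like model of acetonitrile in 111, the other order in none, too close to call in 17; this pair is among those counted.

Should a further pair of this class come up, the gap in the gas phase carries over to the conductor-like model of acetonitrile as it is, within 1.2 kcal/mol in eight cases of ten; a barrier by itself moves by 0.6 kcal/mol in the median, no further than a gap (0.7 kcal/mol); the 1.2 kcal/mol comes from the spread of the gaps' moves and holds nothing of the error of the continuum model.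

The gap of this pair moves by 0.1 kcal/mol, which lies within the 1.2 kcal/mol of eight in ten; and the order stands: the lower barrier is the 4-methylphenyl member's in the gas phase and in the conductor-like model of acetonitrile.

How often such an estimate holds was counted on some computed cases of the class; for further cases it may hold less often.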